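What could the forecaster see, and what could it not? It saw the drawn structures, the bonds drawn as forming and breaking, and the setting of the calculation, and it saw none of the calculation's numbers. The reaction as drawn is `C1CC(=C(c2cc(OC)c(c(OC)c2)OC)c2c(C1)[c:4](c(OC)cc2)[O-:9])C.C(=C)[CH2:6][Br:7]>>O(C)c1cc(C2c3ccc(OC)[c:4]([O:9][CH2:6]C=C)c3CCCC=2C)cc(OC)c1OC.[Br-:7]`. In kind, the step is a displacement of halide from an alkyl halide by an aryloxide. In the substrate, O9 bears the negative charge and is bonded to the ring carbon C4. In the allyl bromide, C6 is a methylene carbon bonded to Br7 and to the vinyl group. O9-C6 forms and C6-Br7 breaks in the same step. In the product, O9 is an ether oxygen between C4 and C6, and Br7 is bromide.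

Two questions remain: how high the barrier is, and how long the two changing bonds are at the saddle point. What could be argued from the drawings alone? The forecaster reasoned that charge spread into the ring would make O9 a soft and weak nucleophile. It reasoned that the groups beside O9 would leave attack open at a primary carbon. The forecaster thought the vinyl group would lower the barrier through overlap of its pi system with C6 at the saddle point. Bromide should leave readily as a good leaving group. The forecaster concluded with one figure for the barrier. It pictured the transition state with C6-Br7 stretched and O9-C6 long.

How high, then, is the barrier? The origin of both energies and geometries is a neural network potential named OrbMol v2. Gas-phase electronic energy is meant, counted from the complex of the two partners, save where noted. For this step the computation yields a barrier of 9.7 kcal/mol. The blind forecast of 11.0 kcal/mol for the barrier turned out 1.3 kcal/mol too high. A single starting conformer stands behind the barrier.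

What do the bonds themselves look like at the transition state? GFN2-xTB yielded both the charges and the Wiberg bond orders. The optimised geometry carries a bond order of 0.25 for O9-C6 in the transition state and a bond order of 0.48 for C6-Br7. Beside them stands a bond order of 1.32 for C4-O9. And where has the charge gone? The substrate has given up charge at the transition state, and the allyl bromide has taken up charge at the saddle point.

That leaves the distances, each of which has to be checked on its own. For the bond to bromide, the computed structures show C6-Br7 of length 1.98 Å at the path's reactant end, then C6-Br7 measuring 2.42 Å at the saddle. The guess of 2.33 Å for C6-Br7 lay 0.09 Å too short. For the bond to oxygen, the optimised structures show O9-C6 of length 1.44 Å in the path's last minimum, beside O9-C6 of length 2.13 Å at the saddle. The forecast of 2.03 Å for O9-C6 turned out 0.10 Å too short. The potential mimics ωB97M-V/def2-TZVPD.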